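Let me take the step as drawn: `CC/[C:5](=[N:9]\COC(C)=O)[N:3](C)[C:8](C)=O>>CC/[C:5]([N:9](COC(C)=O)[C:8](C)=O)=[N:3]\C`. C8-N9 has to form. C8-N3 has to break. C8 is the carbonyl carbon of an acetyl group. On the left it is bonded to N3, the nitrogen that also carries a methyl group. On the right it is bonded to N9, the nitrogen that also carries the methylene of the acetoxymethyl group. Both nitrogens keep those other groups. C5 keeps its ethyl group and stays bonded to both nitrogens. The drawn double bond changes place too. N3-C5 rises to a double bond. C5-N9 drops to a single bond. No atom enters or leaves, so reactant and product are isomers.

The step drawn here, read from left to right, is a 1,3-shift of an acyl group between the two nitrogens of an amidine.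

Three things are open for me. How high is the saddle point that links these two structures? How far does that height move when the geometries stay and the method changes? Where does the product end up against the reactant?

I need an energy now. I fix its terms: here the level is ωB97M-V/def2-TZVP//B3LYP-D3(BJ)/def2-SVP in the gas phase, energies are told in electronic energy and a barrier is measured from the reactant at its lowest located minimum, save where something else is named. For the saddle point between the two structures, the calculation gives a barrier of 28.4 kcal/mol above the reactant at its lowest located minimum, in electronic energy at ωB97M-V/def2-TZVP//B3LYP-D3(BJ)/def2-SVP in the gas phase. I keep that value as my reference and move on.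

Now I hold the structures fixed and change only the method. Every number in the next sentence belongs to the very same saddle point. Keeping the structures of the saddle point and of the minima on both sides as B3LYP-D3(BJ)/def2-SVP gave them, the barrier in electronic energy above the reactant at its lowest located minimum in the gas phase is 27.6 kcal/mol at B3LYP-D3(BJ)/def2-SVP, 28.5 kcal/mol at B3LYP-D3(BJ)/6-31G(d), 29.7 kcal/mol at M06-2X/6-311+G(d,p), 25.4 kcal/mol at PBE0-D3(BJ)/def2-SVP and 28.4 kcal/mol at ωB97M-V/def2-TZVP.

Next I count each shift against the level that produced the geometries. I keep the functional and swap the basis set. Going from B3LYP-D3(BJ)/def2-SVP to B3LYP-D3(BJ)/6-31G(d)//B3LYP-D3(BJ)/def2-SVP, in electronic energy in the gas phase, moves the barrier, counted from the reactant at its lowest located minimum, by 0.9 kcal/mol: the two values count as about the same. Then I change the functional and the basis set at once. Going from B3LYP-D3(BJ)/def2-SVP to M06-2X/6-311+G(d,p)//B3LYP-D3(BJ)/def2-SVP, in electronic energy in the gas phase, raises the barrier, counted from the reactant at its lowest located minimum, by 2.1 kcal/mol. I go back to the original basis set and swap the functional alone. Going from B3LYP-D3(BJ)/def2-SVP to PBE0-D3(BJ)/def2-SVP//B3LYP-D3(BJ)/def2-SVP, in electronic energy in the gas phase, lowers the barrier, counted from the reactant at its lowest located minimum, by 2.2 kcal/mol.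

That leaves the last question, where the step leads. The step shows a -1.3 kcal/mol reaction energy between the minima at the two ends of the path, in electronic energy at B3LYP-D3(BJ)/def2-SVP in the gas phase. The same step shows a -1.1 kcal/mol reaction energy between the minima at the two ends of the path, in electronic energy at ωB97M-V/def2-TZVP//B3LYP-D3(BJ)/def2-SVP in the gas phase.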